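Let me read the drawing. In `Br[C:4]#[N+:5][O-:2]`, bromine sits on C4, and C4 is joined to N5, which carries O2. N5 is drawn with a formal plus charge, O2 with a formal minus charge. In `C[C:6](C)=[CH:8]c1c(F)c(F)c(F)c(F)c1F`, C6 and C8 share the double bond. C6 carries two methyl groups. C8 carries one hydrogen and a benzene ring with five fluorine atoms on it.

I write the whole step out: `Br[C:4]#[N+:5][O-:2].C[C:6](C)=[CH:8]c1c(F)c(F)c(F)c(F)c1F>>C[C:6]1(C)[C:4](Br)=[N:5][O:2][C@H:8]1c1c(F)c(F)c(F)c(F)c1F`.

The step drawn here, read from left to right, is a 1,3-dipolar cycloaddition of a nitrile oxide to an alkene.

Now the bonds, one at a time. C4-C6 forms. O2-C8 forms. That makes two new bonds, and they tie the two molecules together at both ends of the chain C4, N5, O2. C6-C8 drops to a single bond. C4-N5 is drawn triple on the left and double on the right.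

I check each atom in the drawn product. C4 has bromine, N5 and C6 as neighbours. O2 is bonded to N5 and C8. C6 has four carbon neighbours: two methyl carbons, C4 and C8. C8 has its hydrogen, O2, C6 and the fluorinated ring. Walking round gives C4, N5, O2, C8, C6, and back to C4. The product as drawn holds a five-membered ring. That settles the structures.

I fix my terms before any numbers. Here the level is B3LYP-D3(BJ)/def2-SVP in the gas phase, energies are told in electronic energy and a barrier is measured from the complex of the two partners, save where something else is named. Also, the bond orders are of Wiberg's kind, in the IAO basis.

Where does the transition state lie? 27% of the stretch of the path in which the bonds change lies before the transition state. The two forming bonds have made 24% of their change in bond order at the transition state, on average: by that measure (under 40% early, over 60% late) it is early; where it lies on the way, in per cent of the stretch, is another measure.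

I turn to the atom pairs C4 and C6, O2 and C8. At 26% of the stretch of the path in which the bonds change, the electronic energy at B3LYP-D3(BJ)/def2-SVP in the gas phase is 13.5 kcal/mol above the complex of the two partners, with C4-C6 at 2.28 Å (bond order 0.25), O2-C8 at 2.41 Å (0.18).

How high is the barrier? The calculation finds a barrier that comes to 13.4 kcal/mol above the complex of the two partners, in electronic energy at B3LYP-D3(BJ)/def2-SVP in the gas phase. Right beside it stands a barrier that comes to 17.5 kcal/mol above the complex of the two partners, in electronic energy at ωB97M-V/def2-TZVP//B3LYP-D3(BJ)/def2-SVP in the gas phase.

I go on down the path and look at C4-C6 and O2-C8 again. At 100% of the stretch of the path in which the bonds change, the electronic energy at B3LYP-D3(BJ)/def2-SVP in the gas phase is 30.8 kcal/mol below the complex of the two partners, with C4-C6 at 1.56 Å (bond order 0.95), O2-C8 at 1.60 Å (0.84). The path goes on beyond the point at 100% of that stretch: the energy there is still 8.6 kcal/mol above the minimum at the product end of the path. In the calculation, the step has a -39.4 kcal/mol reaction energy between the minima at the two ends of the path, in electronic energy at B3LYP-D3(BJ)/def2-SVP in the gas phase. On the same geometries the more reliable ωB97M-V/def2-TZVP gives this step a reaction energy of -49.1 kcal/mol.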